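Look at `N#Cc1ccc([C:6]#[N+:2][S-:4])cc1.C[C:8]#[C:3]Br>>C[c:8]1[c:6](-c2ccc(C#N)cc2)[n:2][s:4][c:3]1Br`: which bonds have to be made, and which broken? C6-C8 and S4-C3 have to form, and no bond breaks outright. C6-N2 and C8-C3 are drawn as triple bonds in the reactants and stand as ring bonds in the product. Count that ring for yourself: C8, C6, N2, S4 and C3 make five atoms, with bromine on C3, the methyl group on C8 and the cyanophenyl group on C6.

As drawn, from left to right, this step is a 1,3-dipolar cycloaddition of a nitrile sulfide to an alkyne.

The saddle point of this step and the minima on both sides were optimised at one level, B3LYP-D3(BJ)/def2-SVP, and every other level you meet in this case is a single point on those geometries. So you have three open questions. How high is the barrier at each level? What reaction energy does each level give? And how far does each single point stand from the geometry's own level? For the numbers, energies are given in electronic energy at B3LYP-D3(BJ)/def2-SVP in the gas phase, unless something else is named, and a barrier is counted from the separated molecules.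

Begin with the geometry's own level, where the calculation has a barrier of 11.1 kcal/mol in electronic energy above the separated molecules at B3LYP-D3(BJ)/def2-SVP in the gas phase. Now go through the single points, one name after another. The first of them carries a barrier of 20.2 kcal/mol in electronic energy above the separated molecules at B3LYP/6-31G(d)//B3LYP-D3(BJ)/def2-SVP in the gas phase. What comes next? You find a barrier of 13.0 kcal/mol in electronic energy above the separated molecules at B3LYP-D3(BJ)/def2-TZVP//B3LYP-D3(BJ)/def2-SVP in the gas phase. Turn to another functional name, and there stands a barrier of 12.7 kcal/mol in electronic energy above the separated molecules at PBE0-D3(BJ)/def2-TZVP//B3LYP-D3(BJ)/def2-SVP in the gas phase. One name remains, on two basis sets. On the first you read a barrier of 14.9 kcal/mol in electronic energy above the separated molecules at ωB97X-D/def2-SVP//B3LYP-D3(BJ)/def2-SVP in the gas phase. On the second you read a barrier of 17.0 kcal/mol in electronic energy above the separated molecules at ωB97X-D/def2-TZVP//B3LYP-D3(BJ)/def2-SVP in the gas phase.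

Now the reaction energies, in the same order. Start again from the geometry's own level, with a reaction energy of -80.9 kcal/mol in electronic energy between the separate, relaxed molecules of the two sides at B3LYP-D3(BJ)/def2-SVP in the gas phase. The first single point has a reaction energy of -72.6 kcal/mol in electronic energy between the separate, relaxed molecules of the two sides at B3LYP/6-31G(d)//B3LYP-D3(BJ)/def2-SVP in the gas phase. Next stands a reaction energy of -79.3 kcal/mol in electronic energy between the separate, relaxed molecules of the two sides at B3LYP-D3(BJ)/def2-TZVP//B3LYP-D3(BJ)/def2-SVP in the gas phase. Then you have a reaction energy of -90.8 kcal/mol in electronic energy between the separate, relaxed molecules of the two sides at PBE0-D3(BJ)/def2-TZVP//B3LYP-D3(BJ)/def2-SVP in the gas phase. The last name gives a reaction energy of -87.2 kcal/mol in electronic energy between the separate, relaxed molecules of the two sides at ωB97X-D/def2-SVP//B3LYP-D3(BJ)/def2-SVP in the gas phase. On its second basis set you get a reaction energy of -86.0 kcal/mol in electronic energy between the separate, relaxed molecules of the two sides at ωB97X-D/def2-TZVP//B3LYP-D3(BJ)/def2-SVP in the gas phase.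

That leaves the third question, so go back to the barriers and take the levels once more in the same order. To begin with, set against B3LYP-D3(BJ)/def2-SVP, B3LYP/6-31G(d)//B3LYP-D3(BJ)/def2-SVP raises the barrier, counted from the separated molecules, by 9.0 kcal/mol, both in electronic energy in the gas phase. Next, set against B3LYP-D3(BJ)/def2-SVP, B3LYP-D3(BJ)/def2-TZVP//B3LYP-D3(BJ)/def2-SVP raises the barrier, counted from the separated molecules, by 1.8 kcal/mol, both in electronic energy in the gas phase. For the other functional name, set against B3LYP-D3(BJ)/def2-SVP, PBE0-D3(BJ)/def2-TZVP//B3LYP-D3(BJ)/def2-SVP raises the barrier, counted from the separated molecules, by 1.5 kcal/mol, both in electronic energy in the gas phase. Then, set against B3LYP-D3(BJ)/def2-SVP, ωB97X-D/def2-SVP//B3LYP-D3(BJ)/def2-SVP raises the barrier, counted from the separated molecules, by 3.7 kcal/mol, both in electronic energy in the gas phase. And for the final single point, set against B3LYP-D3(BJ)/def2-SVP, ωB97X-D/def2-TZVP//B3LYP-D3(BJ)/def2-SVP raises the barrier, counted from the separated molecules, by 5.9 kcal/mol, both in electronic energy in the gas phase.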